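What sits on the reacting atoms? In `COC(=O)C[N+:2](=[CH2:7])[O-:4]` the carbon C7 is an open methylene end that carries only hydrogens, N2 bears the formal positive charge and O4 the negative one. The ester group hangs on N2 through a further methylene carbon. In `C[C:9]#[C:5]Br` the triple bond C5-C9 has bromine on C5 and a methyl group on C9.

Which bonds must change? C7-C5 forms and O4-C9 forms, so a ring closes. The product `COC(=O)CN1CC(Br)=C(C)O1` holds a ring of five atoms in which the bromine and the methyl group flank a double bond.

How high would one place the climb from the structures alone? The forecaster reasoned that the bare dipole carbon would meet nothing in its way. It thought that the ester, one carbon removed, would act only as a weak inductive pull. The forecaster argued that bromine should polarise the triple bond toward the given pairing, and it expected the methyl group to cost the small oxygen next to nothing. The barrier was expected on the low side of what alkynes meet with a plain dipole. For the reaction energy, the forecaster reasoned that trading pi bonds for two sigma bonds should release a great deal, and that the weak nitrogen-oxygen bond of the ring would temper this only slightly.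

A convention comes before any energy: unless something else is named, an energy here is an electronic energy at ωB97M-V/def2-TZVP on geometries from B3LYP-D3(BJ)/def2-SVP in the gas phase, and a barrier is counted from the separated molecules.

What does the saddle point cost on that convention? The computed answer is a barrier in electronic energy above the separated molecules at ωB97M-V/def2-TZVP//B3LYP-D3(BJ)/def2-SVP in the gas phase that comes to 9.5 kcal/mol. On this quantity, the blind forecast of 15.5 kcal/mol for the barrier in electronic energy above the separated molecules at ωB97M-V/def2-TZVP//B3LYP-D3(BJ)/def2-SVP in the gas phase lies 6.0 kcal/mol over the calculated value.

What does the whole step release? The blind forecast of -50.0 kcal/mol for the reaction energy in electronic energy between the separate, relaxed molecules of the two sides at ωB97M-V/def2-TZVP//B3LYP-D3(BJ)/def2-SVP in the gas phase lies 10.1 kcal/mol over the calculated value.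

What if the count starts from the two partners already in contact? The same saddle point then shows a barrier in electronic energy above the complex of the two partners at ωB97M-V/def2-TZVP//B3LYP-D3(BJ)/def2-SVP in the gas phase that comes to 15.9 kcal/mol.

How far apart do the two zeros lie at the level of the geometries? There, counted from the complex of the two partners the barrier in electronic energy at B3LYP-D3(BJ)/def2-SVP in the gas phase is 8.8 kcal/mol higher than counted from the separated molecules. One caution: in a basis of this size each partner borrows the other's basis functions once the two are close, which lowers the complex and the transition state by a few kcal/mol against the separated molecules (basis-set superposition).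

What do other levels make of the same geometries? Set side by side, on the geometries optimised at B3LYP-D3(BJ)/def2-SVP, the saddle point's and those of the minima on both sides, the barrier in electronic energy above the separated molecules in the gas phase comes to 3.8 kcal/mol at B3LYP-D3(BJ)/def2-SVP, 2.4 kcal/mol at B3LYP-D3(BJ)/6-31G(d), 3.9 kcal/mol at PBE0-D3(BJ)/def2-SVP and 9.5 kcal/mol at ωB97M-V/def2-TZVP. Against the geometry's own level, going from B3LYP-D3(BJ)/def2-SVP to B3LYP-D3(BJ)/6-31G(d)//B3LYP-D3(BJ)/def2-SVP, in electronic energy in the gas phase, lowers the barrier, counted from the separated molecules, by 1.4 kcal/mol. With the other functional, going from B3LYP-D3(BJ)/def2-SVP to PBE0-D3(BJ)/def2-SVP//B3LYP-D3(BJ)/def2-SVP, in electronic energy in the gas phase, moves the barrier, counted from the separated molecules, by 0.1 kcal/mol, which counts as about the same.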